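`CO[c:3]1o[cH:9][cH:8][cH:1]1.N#Cc1cccc([CH:7]=[O:2])c1`

Let me look at the atoms first. C3 carries a methoxy group and sits next to the oxygen of the five-membered ring. C9 stands on the other side of that ring oxygen and carries only hydrogen. C1 and C8 lie between them. In the partner, C7 is the carbonyl carbon. It carries one hydrogen and a benzene ring with a cyano group, and O2 is its oxygen. The step as drawn is `CO[c:3]1o[cH:9][cH:8][cH:1]1.N#Cc1cccc([CH:7]=[O:2])c1>>CO[C@@:3]12O[C@@H:9]([CH:8]=[CH:1]1)[O:2][C@@H:7]2c1cccc(C#N)c1`. The step drawn here, read from left to right, is a hetero-Diels-Alder reaction of a diene with a heterodienophile.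

Two bonds form: C3-C7 and C9-O2. C7-O2 drops to a single bond. C1-C8 rises to a double bond, while C3-C1 and C8-C9 drop to single bonds.

The saddle point and the minima on both sides were optimised at B3LYP-D3(BJ)/def2-SVP in gas phase. At the saddle point, the reacting atoms form a ring of six atoms, and its shape is exo. Every other level is a single point on those geometries. So what is open? How high is the barrier at each level? What separates the two ends of the path at each level? How far does each barrier lie from the one at the geometry's own level?

Unless the sentence names something else, read every energy as electronic energy at B3LYP-D3(BJ)/def2-SVP in the gas phase and every barrier as measured from the separated molecules. I begin with the structures as optimised, which carry a 22.0 kcal/mol barrier in electronic energy above the separated molecules at B3LYP-D3(BJ)/def2-SVP in the gas phase. The first single point gives a 30.3 kcal/mol barrier in electronic energy above the separated molecules at B3LYP/6-31G(d)//B3LYP-D3(BJ)/def2-SVP in the gas phase. The next one brings a 26.1 kcal/mol barrier in electronic energy above the separated molecules at B3LYP-D3(BJ)/def2-TZVP//B3LYP-D3(BJ)/def2-SVP in the gas phase. I change the functional now and arrive at a 25.2 kcal/mol barrier in electronic energy above the separated molecules at ωB97X-D/6-311+G(d,p)//B3LYP-D3(BJ)/def2-SVP in the gas phase. The remaining single point has a 27.4 kcal/mol barrier in electronic energy above the separated molecules at ωB97X-D/def2-TZVP//B3LYP-D3(BJ)/def2-SVP in the gas phase.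

Now the two ends of the path, in the same sequence. For the optimised structures I have a reaction energy of 4.8 kcal/mol in electronic energy between the separate, relaxed molecules of the two sides at B3LYP-D3(BJ)/def2-SVP in the gas phase. I move to the first single point and find a reaction energy of 10.9 kcal/mol in electronic energy between the separate, relaxed molecules of the two sides at B3LYP/6-31G(d)//B3LYP-D3(BJ)/def2-SVP in the gas phase. The next entry for this bicyclic product is a reaction energy of 9.3 kcal/mol in electronic energy between the separate, relaxed molecules of the two sides at B3LYP-D3(BJ)/def2-TZVP//B3LYP-D3(BJ)/def2-SVP in the gas phase. With the change of functional comes a reaction energy of 2.7 kcal/mol in electronic energy between the separate, relaxed molecules of the two sides at ωB97X-D/6-311+G(d,p)//B3LYP-D3(BJ)/def2-SVP in the gas phase. I close this round with a reaction energy of 4.6 kcal/mol in electronic energy between the separate, relaxed molecules of the two sides at ωB97X-D/def2-TZVP//B3LYP-D3(BJ)/def2-SVP in the gas phase.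

Back to the saddle point, and to the size of each shift. I take the levels once more in the same sequence. Set against B3LYP-D3(BJ)/def2-SVP, B3LYP/6-31G(d)//B3LYP-D3(BJ)/def2-SVP raises the barrier, counted from the separated molecules, by 8.3 kcal/mol; both barriers are in electronic energy in the gas phase. Now the second single point. Set against B3LYP-D3(BJ)/def2-SVP, B3LYP-D3(BJ)/def2-TZVP//B3LYP-D3(BJ)/def2-SVP raises the barrier, counted from the separated molecules, by 4.1 kcal/mol; both barriers are in electronic energy in the gas phase. The third comes next. Set against B3LYP-D3(BJ)/def2-SVP, ωB97X-D/6-311+G(d,p)//B3LYP-D3(BJ)/def2-SVP raises the barrier, counted from the separated molecules, by 3.2 kcal/mol; both barriers are in electronic energy in the gas phase. One level remains. Set against B3LYP-D3(BJ)/def2-SVP, ωB97X-D/def2-TZVP//B3LYP-D3(BJ)/def2-SVP raises the barrier, counted from the separated molecules, by 5.4 kcal/mol; both barriers are in electronic energy in the gas phase.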